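What has to happen to the bonds in `CC(C)(C)[B@H-:9](C)[N+:2](C)=[CH2:6]>>CC(C)(C)[B:9](C)[N:2](C)[CH3:6]`, and what does the barrier of this step look like in two kinds of calculation?

Start with the bonds: H9-C6 has to form and B9-H9 has to break. The step drawn here, read from left to right, is a hydride shift from boron to carbon in the Lewis adduct of a borane and an imine. The step starts from the Lewis adduct of the borane and the imine, and the B-N bond stays; the saddle point and the path are computed here for that adduct alone, in the gas phase.

In the reactant, B9 carries a tert-butyl group, a methyl group, H9 and N2, and it bears the formal negative charge. N2 bears the formal positive charge, a methyl group and a double bond to C6, a methylene end. The product has the former H9 on C6, which is a new methyl group on N2, and C6-N2 drops to a single bond. B9 bears three groups, and neither B9 nor N2 carries a formal charge.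

The geometries come from B3LYP-D3(BJ)/def2-SVP; the barriers, electronic energies in the gas phase, count from the reactant at its lowest located minimum. The barrier of this step: 27.5 kcal/mol at M06-2X/def2-TZVP; 26.8 kcal/mol at ωB97M-V/def2-TZVP; the move, -0.7 kcal/mol. In its class 108 steps are computed alike, median move -0.5 kcal/mol; the middle eight tenths reach from -0.9 kcal/mol to +0.3 kcal/mol: this step lies inside that span. At -0.5 kcal/mol the class's median move adds little, so the allowance matters most; the class's median added to the barrier at M06-2X/def2-TZVP estimates the barrier at ωB97M-V/def2-TZVP for a next step computed alike, 0.8 kcal/mol being the allowance: no fewer than eight of ten counted steps lay within the allowance. This step's own barriers, 27.5 kcal/mol at M06-2X/def2-TZVP and 26.8 kcal/mol at ωB97M-V/def2-TZVP, differ by 0.7 kcal/mol; after the median is added the sum, 27.0 kcal/mol, stands 0.2 kcal/mol away, within the allowance. The 108 steps counted include this step.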